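`CC(=O)[CH:6]=[N+:3]=[N-:5].C[C:7](C)=[S:4]`

Five atoms make up the ring in which the bonds change here, C6, N3, N5, C7 and S4, and the reaction as drawn is `CC(=O)[CH:6]=[N+:3]=[N-:5].C[C:7](C)=[S:4]>>CC(=O)[C@@H:6]1[N:3]=[N:5][C:7](C)(C)[S:4]1`. The step drawn here, read from left to right, is a 1,3-dipolar cycloaddition of a diazo compound to a thiocarbonyl group. Partner A is `CC(=O)[CH:6]=[N+:3]=[N-:5]`, which bears N3, N5 and C6, and partner B is `C[C:7](C)=[S:4]`, which bears S4 and C7. In partner A, N3 carries the formal plus charge and N5 the formal minus charge. C6 carries one hydrogen and the carbonyl group, and C7 carries two methyl groups.

Reading the two sides of the drawing, two bonds form, C6-S4 and N5-C7. C6-N3 drops to a single bond, and S4-C7 drops to a single bond as well. N3-N5 is drawn double on both sides. With the carbonyl group at one end of the new ring and the two methyl groups at the other, do the two new bonds grow evenly, or does one outrun the other? And does the saddle point lie near the starting molecules or near the product?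

Start with the distances. The optimised saddle point has C6-S4 at 2.45 Å and N5-C7 at 2.12 Å at the transition state. The finished ring has a C6-S4 distance of 1.84 Å at the product end of the path and an N5-C7 distance of 1.48 Å. How far has each new bond come? By bond order is meant the Wiberg bond order in the IAO basis, by charge the IAO charge, at B3LYP-D3(BJ)/def2-SVP. C6-S4 has covered 36% of the way to its product bond order at the transition state, and N5-C7 has covered 37% of the way to its product bond order. The bond order of C6-S4 at the transition state, 0.34, and that of N5-C7, 0.37, are about the same. Of the bonds already drawn in the ring, the saddle point shows a bond order of 1.29 for C6-N3 at the transition state, a bond order of 1.46 for S4-C7 and a bond order of 2.25 for N3-N5. Along the path N5-C7 and C6-S4 change together, with a synchronicity of 0.98 at the transition state. The transition state is early, and along the path the bonds change in one stage.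

Which partner gives electrons on the way up? In the calculation, partner A has given up 0.10 e of charge at the transition state. Turning to the orbitals, the gap from the HOMO of partner B to the LUMO of partner A at B3LYP-D3(BJ)/def2-SVP, 3.8 eV, is smaller than the gap from the HOMO of partner A to the LUMO of partner B at B3LYP-D3(BJ)/def2-SVP, 4.9 eV.

How high is the climb to this point, and where does the step end? The level is ωB97M-V/def2-TZVP//B3LYP-D3(BJ)/def2-SVP in the gas phase and the energies are given in electronic energy, unless something else is named; a barrier is counted from the separated molecules. The calculation gives a barrier in electronic energy above the separated molecules at ωB97M-V/def2-TZVP//B3LYP-D3(BJ)/def2-SVP in the gas phase that comes to 10.7 kcal/mol. Beyond the saddle point comes a reaction energy in electronic energy between the separate, relaxed molecules of the two sides at ωB97M-V/def2-TZVP//B3LYP-D3(BJ)/def2-SVP in the gas phase that comes to -26.5 kcal/mol.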